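Read the groups on the reacting atoms straight off the drawing: `O=C(C(F)(F)F)[C@@H:8]([CH:2]=[CH2:1])[O:7][C:3]#[N:6]>>O=C(C(F)(F)F)/[CH:8]=[CH:2]\[CH2:1][N:6]=[C:3]=[O:7]`. As drawn, from left to right, this step is a [3,3]-sigmatropic rearrangement of an allylic cyanate or thiocyanate to an isocyanate or isothiocyanate.

What do you see at C8? This carbon is a stereocentre with four different neighbours: one hydrogen, the oxygen O7, the vinyl carbon C2, and the carbonyl carbon of a trifluoroacetyl group. That ketone carbonyl and its trifluoromethyl group stand right next to the reacting atoms, and you find them unchanged on both sides of the arrow. Now walk along the chain from C8. O7 is bonded to C3, and C3 is joined by a triple bond to N6, a terminal atom: this is the cyanate end of the molecule. At the other end, C2 carries one hydrogen and is doubly bonded to C1, a terminal methylene carbon with two hydrogens.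

Which bonds change? N6-C1 forms, and O7-C8 breaks. C3-O7 rises to a double bond, while N6-C3 goes from a triple to a double bond. C8-C2 rises to a double bond, and C2-C1 drops to a single bond. At the saddle point, the reacting atoms N6, C3, O7, C8, C2 and C1 form a ring of six atoms.

And what is new in the product? The methylene carbon C1 now bears an isocyanate group, and a double bond, drawn cis, joins C8 and C2, with the trifluoroacetyl group on C8. C8 is no longer a stereocentre.

Both barriers are electronic energies in the gas phase, counted from the reactant at its lowest located minimum, on geometries from B3LYP-D3(BJ)/def2-SVP. At M06-2X/def2-TZVP this step's barrier is 19.9 kcal/mol, at ωB97M-V/def2-TZVP 17.7 kcal/mol: a move by -2.2 kcal/mol. Over 165 steps of the class, computed alike, that change has a median of -2.2 kcal/mol; its middle eight tenths run from -2.8 kcal/mol to -1.1 kcal/mol: this step lies inside that span. For a next step of this class computed alike: add the class's median to the barrier at M06-2X/def2-TZVP and allow for 1.1 kcal/mol: so near the sum came to the barrier at ωB97M-V/def2-TZVP in eight of ten or more of these steps. For this step the sum is 17.7 kcal/mol and the barrier at ωB97M-V/def2-TZVP 17.7 kcal/mol: 0.0 kcal/mol apart, within the allowance.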